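Start with what the forecaster could see, and what not. It had the drawn structures, the list of bonds that change, and the question. It had no geometry and no energy. You are in the same position for the next few minutes, so look at the reactant, `C[C:3]([C:4](=O)[C:2](C)(CN)[CH3:9])=[CH2:5]`, yourself.

What has to happen? Follow the chain H9, C9, C2, C4, C3, C5. H9 sits on the methyl carbon C9, and C9 hangs on the quaternary carbon C2. C2 is joined to the carbonyl carbon C4, which carries C3, and C3 is doubly bonded to the terminal carbon C5. C5-H9 forms. C9-H9 breaks. C4-C2 breaks. C2-C9 rises to a double bond, C3-C4 rises to a double bond, and C3-C5 drops to a single bond. Two molecules come out, the ketene `CC(C)=C=O` and the alkene `C=C(C)CN`.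

Now the forecast. The forecaster pictured the six atoms closing into a ring with the electrons passing around it. It reasoned that no charge separation would build up. The forecaster judged that undoing a carbon-carbon single bond while a hydrogen crosses the ring should be costly, and it expected a high gas-phase barrier. The hydrogen should lie roughly midway between its two carbons, with the old bond to C9 clearly stretched. The forecaster thought that the bond from C4 to C2 would be strongly elongated. It reasoned that breaking and forming would advance evenly, so the saddle point should be central on the path.

What does the optimised saddle point look like? The reacting atoms form a ring of six atoms, and the structure has a single imaginary frequency of 1332i cm-1. Take the hydrogen's old bond. The path starts with C9-H9 at 1.10 Å at the reactant end of the path, and the calculation finds C9-H9 at 1.41 Å at the transition state. On that length, the forecast of 1.40 Å for C9-H9 was 0.01 Å too short, which counts as a hit. On the other side of the hydrogen you find C5-H9 at 1.33 Å.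

And the carbon-carbon bond? It begins as C4-C2 at 1.54 Å at the reactant end of the path and reaches C4-C2 at 2.17 Å at the transition state. The forecast of 2.15 Å for C4-C2 was 0.02 Å too short, which counts as a hit.

How far have the bonds come? A word on the bookkeeping: the charges are IAO charges and the bond orders are of Wiberg's kind, in the IAO basis, at B3LYP-D3(BJ)/def2-SVP. By that count C5-H9 has covered 52% of the way to its product bond order at the transition state, and C9-H9 has covered 55% of the way to its product bond order. For the third bond, C4-C2 has covered 61% of the way to its product bond order. As a mean, the three forming and breaking bonds have made 56% of their change in bond order on average, and the computed structure has a synchronicity of 0.96 at the transition state. Regarding where the saddle point lies on the path, the blind forecast that the transition state would be central holds: the saddle point is central.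

How high is the climb? You need the convention: what follows is electronic energy at M06-2X/def2-TZVP on geometries from B3LYP-D3(BJ)/def2-SVP in the gas phase wherever nothing else is named, with each barrier counted from the minimum at the reactant end of the path. The two ends of the path are separated by a reaction energy of 20.6 kcal/mol in electronic energy between the minima at the two ends of the path at M06-2X/def2-TZVP//B3LYP-D3(BJ)/def2-SVP in the gas phase. Two other functionals come next: there is a barrier of 58.1 kcal/mol in electronic energy above the minimum at the reactant end of the path at B3LYP-D3(BJ)/def2-SVP in the gas phase. There is also a barrier of 66.5 kcal/mol in electronic energy above the minimum at the reactant end of the path at ωB97M-V/def2-TZVP//B3LYP-D3(BJ)/def2-SVP in the gas phase. Then comes a barrier of 65.0 kcal/mol in electronic energy above the minimum at the reactant end of the path at M06-2X/def2-TZVP//B3LYP-D3(BJ)/def2-SVP in the gas phase. For this energy, the blind forecast of 49.0 kcal/mol for the barrier in electronic energy above the minimum at the reactant end of the path at M06-2X/def2-TZVP//B3LYP-D3(BJ)/def2-SVP in the gas phase was 16.0 kcal/mol too low.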